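`[N-:4]=[N+:1]=[O:8].c1cc([C:5]#[CH:3])ccn1>>c1cc(-[c:5]2[n:4][n:1][o:8][cH:3]2)ccn1`

`[N-:4]=[N+:1]=[O:8].COC(=O)C[C:5]#[CH:3]>>COC(=O)C[c:5]1[n:4][n:1][o:8][cH:3]1`

The pair shown is made of two reactions of a single class: each time, from left to right as drawn, a 1,3-dipolar cycloaddition of nitrous oxide to an alkyne.

Both reactions take the same nitrous oxide, the chain N4, N1, O8, and both take a terminal alkyne with its triple bond between C3 and C5. On each left-hand side, C3 carries the hydrogen and C5 carries the group. The left-hand side of each reaction is these two separate molecules; the right-hand side is one molecule, built on a ring of five atoms in the order C5, N4, N1, O8, C3. Two bonds are new on the right: O8-C3 and N4-C5. Nothing between labelled atoms is cut, but the triple bond C3-C5 is gone, as is the double bond O8-N1, while N1-N4 stays double in the Kekulé form: all three links now stand in the ring. The plus charge on N1 and the minus charge on N4 are gone too. The one group that is changed sits on C5 on both sides: directly on an atom whose bonds change. In the 4-pyridyl member, C5 is bonded to a carbon of the pyridine ring. In the (methoxycarbonyl)methyl member, C5 is bonded to a methylene carbon, and that carbon to the ester group.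

Only the level changes; the reaction energies stay electronic and in the gas phase; the four numbers rest on the structures optimised at B3LYP-D3(BJ)/def2-SVP; two reaction energies within 1.0 kcal/mol of each other are too close to call; otherwise the more negative one is named as the lower; either member's reaction energy is a difference between the separate, relaxed molecules of the two sides: right-hand side less left-hand side.

The 4-pyridyl member's reaction energy at B3LYP-D3(BJ)/def2-SVP amounts to -44.7 kcal/mol, the (methoxycarbonyl)methyl member's to -47.5 kcal/mol; the two differ by 2.8 kcal/mol, with the (methoxycarbonyl)methyl member the lower.

The reaction energies at B3LYP-D3(BJ)/def2-TZVP are -39.0 kcal/mol (the 4-pyridyl member) and -41.6 kcal/mol (the (methoxycarbonyl)methyl member), so that the (methoxycarbonyl)methyl member lies 2.6 kcal/mol lower.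

Subtracting the 4-pyridyl member's reaction energy from the (methoxycarbonyl)methyl member's gives the energy of a formal exchange: the (methoxycarbonyl)methyl member's reaction forwards, the 4-pyridyl member's backwards.

The 4-pyridyl member's reaction energy shifts by +5.7 kcal/mol between B3LYP-D3(BJ)/def2-SVP and B3LYP-D3(BJ)/def2-TZVP; the (methoxycarbonyl)methyl member's shifts by +5.9 kcal/mol; with its sign, the difference is -2.8 kcal/mol before and -2.6 kcal/mol after the change, 0.2 kcal/mol apart.

Within the class (30 counted pairs from 31 reactions), one reaction energy shifts by 5.7 kcal/mol and a pair's difference by 0.3 kcal/mol (median sizes); in eight pairs out of ten the difference changes by 0.5 kcal/mol at most; 13 pairs can be ranked at B3LYP-D3(BJ)/def2-SVP, and at B3LYP-D3(BJ)/def2-TZVP the ranking is unchanged in 12, reversed in none and lost, as too close, in 1; the pairs counted for the class include this pair.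

On a further pair from this class, the difference at B3LYP-D3(BJ)/def2-TZVP can be put equal to the one at B3LYP-D3(BJ)/def2-SVP, a rule that is off by 0.5 kcal/mol or less eight times out of ten; the ranking is kept in 12 of 13 ranked pairs; for a single reaction energy the median shift is 5.7 kcal/mol: at least twice a difference's 0.3 kcal/mol; the counts compare one setting with the other and give no verdict on either level.

This pair: a change of 0.2 kcal/mol in the difference, within the 0.5 kcal/mol that covers eight pairs in ten; the ranking is the same both times: the (methoxycarbonyl)methyl member lies lower at B3LYP-D3(BJ)/def2-SVP and at B3LYP-D3(BJ)/def2-TZVP.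

How often such an estimate holds was counted on some computed cases of the class; for further cases it may hold less often.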